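`C[S@:9](=[O:3])[C:5]1([CH3:8])CCC1`

What sits where? I start with the drawing. S9 carries a methyl group and O3, and S9 sits on C5. C5 is a ring carbon, and it also carries C8, a methyl carbon with H8 on it. The ring in the drawing has four members. I write the step out: `C[S@:9](=[O:3])[C:5]1([CH3:8])CCC1>>C[S:9][OH:3].C1C[C:5](=[CH2:8])C1`.

I read the changes off it. H8-O3 forms. H8-C8 breaks. C5-S9 breaks. C8-C5 rises to a double bond, and S9-O3 drops to a single bond.

The step drawn here, read from left to right, is a sulfoxide syn elimination.

Before any number, I take the reasoning from the structures alone. The forecaster reasoned that the C5-S9 bond was already weak at a tertiary centre, and that this would lower the barrier. It assumed that the methyl hydrogens could reach O3 easily. The forecaster judged that the bonds lost and gained would nearly cancel in electronic energy. It reasoned that an exocyclic double bond on a small ring would cost energy, so the reaction should end slightly uphill.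

Now I need the climb itself. Energies are given in electronic energy at ωB97M-V/def2-TZVP//B3LYP-D3(BJ)/def2-SVP in the gas phase and a barrier is counted from the reactant at its lowest located minimum, unless something else is named. The calculation gives a 38.8 kcal/mol barrier above the reactant at its lowest located minimum, in electronic energy at ωB97M-V/def2-TZVP//B3LYP-D3(BJ)/def2-SVP in the gas phase. The blind forecast of 28.0 kcal/mol for the barrier in electronic energy above the reactant at its lowest located minimum at ωB97M-V/def2-TZVP//B3LYP-D3(BJ)/def2-SVP in the gas phase proved 10.8 kcal/mol too low.

I keep the same saddle point and change the kind of energy. Zero-point energy is the vibrational energy a molecule keeps even in its lowest state. With that term I have a 34.7 kcal/mol barrier above the reactant at its lowest located minimum, in electronic energy with zero-point energy at ωB97M-V/def2-TZVP//B3LYP-D3(BJ)/def2-SVP in the gas phase. Next I take a 34.6 kcal/mol barrier above the reactant at its lowest located minimum, in enthalpy at ωB97M-V/def2-TZVP//B3LYP-D3(BJ)/def2-SVP in the gas phase. Free energy brings a 34.6 kcal/mol barrier above the reactant at its lowest located minimum, in free energy (harmonic, 1 atm) at ωB97M-V/def2-TZVP//B3LYP-D3(BJ)/def2-SVP in the gas phase. The treatment of low modes brings a 34.7 kcal/mol barrier above the reactant at its lowest located minimum, in free energy (low modes after Grimme, 1 atm) at ωB97M-V/def2-TZVP//B3LYP-D3(BJ)/def2-SVP in the gas phase. The other standard state brings a 34.6 kcal/mol barrier above the reactant at its lowest located minimum, in free energy (harmonic, 1 M) at ωB97M-V/def2-TZVP//B3LYP-D3(BJ)/def2-SVP in the gas phase. With both changes I reach a 34.7 kcal/mol barrier above the reactant at its lowest located minimum, in free energy (low modes after Grimme, 1 M) at ωB97M-V/def2-TZVP//B3LYP-D3(BJ)/def2-SVP in the gas phase.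

Now I keep the geometries and change the level. One set of structures, the saddle point and the minima on both sides as optimised at B3LYP-D3(BJ)/def2-SVP, gives a barrier in electronic energy above the reactant at its lowest located minimum in the gas phase of 26.7 kcal/mol at B3LYP-D3(BJ)/def2-SVP, 34.8 kcal/mol at M06-2X/6-31G(d), 33.7 kcal/mol at ωB97X-D/6-311+G(d,p) and 38.8 kcal/mol at ωB97M-V/def2-TZVP. I take the gaps one at a time. In electronic energy in the gas phase, the change from B3LYP-D3(BJ)/def2-SVP to M06-2X/6-31G(d)//B3LYP-D3(BJ)/def2-SVP raises the barrier, counted from the reactant at its lowest located minimum, by 8.1 kcal/mol. In electronic energy in the gas phase, the change from B3LYP-D3(BJ)/def2-SVP to ωB97X-D/6-311+G(d,p)//B3LYP-D3(BJ)/def2-SVP raises the barrier, counted from the reactant at its lowest located minimum, by 7.0 kcal/mol.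

Solvent comes last. I begin with one solvent under two models. At B3LYP-D3(BJ)/def2-SVP, in electronic energy, a conductor-like polarizable continuum model of acetonitrile in place of the gas phase raises the barrier, counted from the reactant at its lowest located minimum, by 2.2 kcal/mol. At B3LYP-D3(BJ)/def2-SVP, in electronic energy, the SMD (solvation model based on density) continuum model of acetonitrile in place of the gas phase raises the barrier, counted from the reactant at its lowest located minimum, by 1.4 kcal/mol. Then I turn to the other solvent. At B3LYP-D3(BJ)/def2-SVP, in electronic energy, a conductor-like polarizable continuum model of toluene in place of the gas phase raises the barrier, counted from the reactant at its lowest located minimum, by 1.2 kcal/mol. At B3LYP-D3(BJ)/def2-SVP, in electronic energy, the SMD (solvation model based on density) continuum model of toluene in place of the gas phase moves the barrier, counted from the reactant at its lowest located minimum, by 0.5 kcal/mol: the two values count as about the same.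

Where does the step lead? I note a reaction energy that comes to 15.1 kcal/mol between the minima at the two ends of the path, in electronic energy at ωB97M-V/def2-TZVP//B3LYP-D3(BJ)/def2-SVP in the gas phase. I note a reaction energy that comes to 5.2 kcal/mol between the minima at the two ends of the path, in electronic energy at B3LYP-D3(BJ)/def2-SVP in the gas phase. I note a reaction energy that comes to 23.3 kcal/mol between the separate, relaxed molecules of the two sides, in electronic energy at ωB97M-V/def2-TZVP//B3LYP-D3(BJ)/def2-SVP in the gas phase. The blind forecast of 6.0 kcal/mol for the reaction energy in electronic energy between the separate, relaxed molecules of the two sides at ωB97M-V/def2-TZVP//B3LYP-D3(BJ)/def2-SVP in the gas phase proved 17.3 kcal/mol too low.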